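`C[n:3]1[n:2][n:5][c:9](-c2ccccc2C=O)[n:6]1`

Reading the drawing the way I read any substrate, a methyl group sits on N3 and an aryl ring sits on C9, and that aryl ring carries a formyl group on the carbon right next to the one joined to C9. The reaction as drawn is `C[n:3]1[n:2][n:5][c:9](-c2ccccc2C=O)[n:6]1>>C[N-:3][N+:6]#[C:9]c1ccccc1C=O.[N:2]#[N:5]`. The step drawn here, read from left to right, is a loss of dinitrogen from a 2,5-disubstituted tetrazole to a nitrile imine.

One molecule goes in and two come out. The starting material, `C[n:3]1[n:2][n:5][c:9](-c2ccccc2C=O)[n:6]1`, has a single five-membered ring of four nitrogens and one carbon, and walking round it gives N3, N2, N5, C9, N6 and back to N3. N3 and C9 are the two ring atoms that carry substituents; N2, N5 and N6 are bonded to their ring neighbours alone. The drawing has no formal charges on this molecule. The formyl group is bonded to no atom of the five-membered ring, and it and the benzene ring are drawn unchanged on both sides of the arrow.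

Two ring bonds break: C9-N5 and N3-N2. These two breaks release N2 and N5, still bonded to each other, as dinitrogen, `[N:2]#[N:5]`, with N2-N5 drawn as a triple bond. The ring is gone from the other product, `C[N-:3][N+:6]#[C:9]c1ccccc1C=O`, an open chain in which N3 and N6 remain bonded to each other. Its new feature is the C9-N6 triple bond. C9 now bears the aryl ring and that triple bond, N6 bears a formal positive charge, and N3 bears the methyl group and a formal negative charge.

Barriers from the reactant at its lowest located minimum, in electronic energy, in the gas phase, on geometries optimised at B3LYP-D3(BJ)/def2-SVP. +1.1 kcal/mol: by so much this step's barrier moves from M06-2X/def2-TZVP, 51.3 kcal/mol, to ωB97M-V/def2-TZVP, 52.4 kcal/mol. Among the 171 steps of its class computed alike the median move is +1.3 kcal/mol; between +0.7 kcal/mol and +1.8 kcal/mol lie eight of ten: this step lies inside that span. For a next step of this class computed alike: add the class's median to the barrier at M06-2X/def2-TZVP and allow for 0.6 kcal/mol: in eight of ten or more of these steps the sum lay that near the barrier at ωB97M-V/def2-TZVP. This step's own sum, 52.6 kcal/mol, misses its barrier at ωB97M-V/def2-TZVP by 0.2 kcal/mol: within the allowance; with nothing added the two barriers lie 1.1 kcal/mol apart; this step is itself among the 171 steps counted.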